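`CC[C:4]1=[C:1](OC)[CH2:2][O:3][C:6](=O)[CH2:8]1>>CC[C:4]([C:1](OC)=[CH2:2])=[CH2:8].O=[C:6]=[O:3]`

`CO[C:1]1=[C:4](F)[CH2:8][C:6](=O)[O:3][CH2:2]1>>CO[C:1]([C:4](F)=[CH2:8])=[CH2:2].O=[C:6]=[O:3]`

As drawn, from left to right, either reaction is a retro-hetero-Diels-Alder loss of carbon dioxide from a 3,6-dihydro-2-pyranone to a diene.

The ethyl member and the fluoro member share one skeleton: a six-membered ring that is a cyclic ester. Going round the ring from the ring oxygen O3, C6 is the carbonyl carbon and C8 is a methylene. C4 and C1 share the ring double bond, and C2 is a second methylene, joined back to O3. In both members C1 carries a methoxy group.

The same two ring bonds break in both reactions: C8-C6 and C2-O3. C8-C4 rises to a double bond, and so does C1-C2, while C4-C1 drops to a single bond. O3-C6 rises to a double bond as well.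

One group is changed, and it stands on C4: an ethyl group in the ethyl member, a fluorine atom in the fluoro member. C4 is neither end of a breaking bond. It is bonded directly to C8, which is one end of C8-C6, so the changed group sits next to an atom that loses a bond.

Each reaction gives carbon dioxide, made of C6, O3 and the carbonyl oxygen, plus an open-chain diene with methylene ends at C8 and C2. That diene keeps the methoxy group on C1 and the changed group on C4.

At 1.0 kcal/mol or less a gap counts as too close to call; every barrier below is computed at B3LYP-D3(BJ)/def2-SVP in the gas phase; a barrier means, for both members, the height above the reactant at its lowest located minimum; both kinds of energy are asked on one set of geometries, optimised at B3LYP-D3(BJ)/def2-SVP, with the harmonic frequencies from there; a free energy here means 298.15 K and an ideal gas at 1 atm for every molecule. For the ethyl member the barrier in electronic energy is 36.4 kcal/mol, for the fluoro member it is 39.8 kcal/mol; the gap is 3.4 kcal/mol, and the lower barrier is the ethyl member's. In free energy, the ethyl member has a barrier of 35.3 kcal/mol and the fluoro member one of 38.0 kcal/mol; the ethyl member's is the lower by 2.7 kcal/mol. The ethyl member's barrier moves by -1.1 kcal/mol from electronic energy to free energy, the fluoro member's by -1.8 kcal/mol; the gap between the two, counted as the fluoro member's barrier less the ethyl member's, changes from +3.4 kcal/mol to +2.7 kcal/mol, by 0.7 kcal/mol. Taking the counted pairs of the class together, 387 pairs of 306 reactions, the median size of a barrier's move is 2.1 kcal/mol, that of a gap's move 0.5 kcal/mol; 1.1 kcal/mol or less holds for eight of ten gaps; of the 267 pairs whose gap is called in electronic energy, the order is kept in free energy by 242, turned round by 1 and too close to call for 24; this pair is among those counted. When a further pair of the class is taken up, the estimate of the gap in free energy is the gap in electronic energy, to within 1.1 kcal/mol in eight cases of ten; a barrier by itself moves by 2.1 kcal/mol in the median, at least twice as far as a gap (0.5 kcal/mol); these numbers leave aside how near the harmonic treatment comes to the truth. For this pair the gap's move is 0.7 kcal/mol: within the 1.1 kcal/mol of eight in ten; the order of the two holds, with the ethyl member the lower in electronic energy as in free energy.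

How often such an estimate holds was counted on some computed cases of the class; for further cases it may hold less often.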